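At the reactant end nothing has changed yet: the aryl azide `Clc1ccccc1[N:3]=[N+:7]=[N-:2]` and the alkene `C[C:5](C)=[CH2:8]` are two separate molecules held in a complex. In the azide, N3 is the nitrogen attached to the chlorophenyl ring, N7 is the central nitrogen with the formal positive charge, and N2 is the terminal nitrogen with the formal negative charge. In the alkene, C5 carries the two methyl groups and C8 is the methylene end.

The product is `C[C:5]1(C)[N:3](c2ccccc2Cl)[N:7]=[N:2][CH2:8]1`. Reading it against the starting materials, N3-C5 forms and N2-C8 forms, so the aryl-bearing nitrogen ends up on the carbon with the two methyl groups, and the terminal nitrogen ends up on the methylene carbon. C5-C8 drops to a single bond, and N3-N7 drops to a single bond as well. The ring that closes in the product has five members: N3, N7, N2, C8 and C5. The reacting atoms at the transition state form a ring of five atoms too.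

That leaves several things open for anyone who wants to picture this reaction in motion. Where along the path does the transition state lie? How long are the two new bonds at different places on the way? How high is the barrier? Do the bond changes come in one go, or in separate phases?

Two conventions are needed to follow the path. On the bookkeeping of bonding, the charges are IAO charges and the bond orders are of Wiberg's kind, in the IAO basis. On the energies, energies are given in electronic energy at B3LYP-D3(BJ)/def2-SVP in the gas phase, unless something else is named, and a barrier is counted from the complex of the two partners.

Start near the beginning of the stretch and look at the two gaps between nitrogen and carbon. In the calculation, at 4% of the stretch of the path in which the bonds change the electronic energy at B3LYP-D3(BJ)/def2-SVP in the gas phase is 11.5 kcal/mol above the complex of the two partners, with N3-C5 at 2.56 Å (bond order 0.05), N2-C8 at 2.52 Å (0.07).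

As for the position of the top, the transition state comes at 41% of the stretch of the path in which the bonds change. Judged by how far the bond changes have come, the transition state is early. The energy there amounts to a barrier of 19.5 kcal/mol in electronic energy above the complex of the two partners at B3LYP-D3(BJ)/def2-SVP in the gas phase. A single-point energy on the same geometry gives a barrier of 23.6 kcal/mol in electronic energy above the complex of the two partners at ωB97M-V/def2-TZVP//B3LYP-D3(BJ)/def2-SVP in the gas phase.

Now look just past the top, again at the same two contacts and at the energy. The computed path shows that at 51% of the stretch of the path in which the bonds change the electronic energy at B3LYP-D3(BJ)/def2-SVP in the gas phase is 18.4 kcal/mol above the complex of the two partners, with N3-C5 at 2.14 Å (bond order 0.37), N2-C8 at 1.96 Å (0.55).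

Each new bond also has its own marker of progress. For the bond to the carbon bearing the methyl groups, N3-C5 reaches half of its change at 60% of the stretch of the path in which the bonds change. For the bond to the methylene end, N2-C8 reaches half of its change at 48% of that stretch.

On the remaining question, the phases of the change, along the path the bonds change in one stage.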